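Which bonds change, and between which labelled atoms, in the step `C[C:1]([O:5][C@H:3](c1ccccc1)[CH:9]=[CH2:7])=[NH:6]>>C[C:1](=[O:5])[NH:6][CH2:7]/[CH:9]=[CH:3]\c1ccccc1`?

The step drawn here, read from left to right, is a [3,3]-sigmatropic rearrangement of an allylic imidate to an amide (the Overman type).

In the reactant, C1 carries a methyl group, a double bond to N6 and a single bond to O5, and N6 bears one hydrogen. O5 links C1 to C3. C3 carries a phenyl group and one hydrogen and is a stereocentre as drawn. Beside it stands C9, joined by a double bond to the terminal methylene carbon C7.

N6-C7 forms and O5-C3 breaks. C1-O5 rises to a double bond, and N6-C1 drops to a single bond. C3-C9 rises to a double bond, and C9-C7 drops to a single bond. At the saddle point the reacting atoms form a ring of six atoms, in the chair form.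

In the product, C1 is the carbonyl carbon, and N6 links it to the methylene carbon C7. C3 bears the phenyl group on a doubly bonded carbon, and the C3-C9 double bond is drawn with the phenyl group and C7 on the same side.

The barriers told here are electronic energies, all at B3LYP-D3(BJ)/def2-SVP; no structure was relaxed in a solvent model: each such model acts on the gas-phase geometries as they are; barriers are heights above the reactant at its lowest located minimum. In the gas phase this step's barrier is 34.0 kcal/mol; in a conductor-like polarizable continuum model of acetonitrile it is 33.0 kcal/mol, a shift of -1.0 kcal/mol with the change of medium. Across the 395 steps counted in this class, a median shift of -1.9 kcal/mol is found, and a span of -3.3 kcal/mol to -0.4 kcal/mol for eight of ten; this step is one of the counted; it lies within that span. As for a further step of this class, the barrier in the conductor-like model of acetonitrile is estimated as the one in the gas phase less 1.9 kcal/mol, in most cases within 1.5 kcal/mol, the span's greatest distance from the median; the margin takes up the spread of the shift: how near a continuum model comes to a real solvent is another matter; more than half of the median shift is margin here (1.5 kcal/mol of 1.9 kcal/mol): the direction carries to a further step, the size much less so. This step's barrier by the rule is 34.0 kcal/mol less 1.9 kcal/mol, which is 32.1 kcal/mol, beside 33.0 kcal/mol computed in the conductor-like model of acetonitrile; the gap, 0.9 kcal/mol, lies inside the margin; the barrier in the gas phase, left as it is, lies 1.0 kcal/mol from the value computed in the conductor-like model of acetonitrile.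

How often such an estimate holds was counted on some computed cases of the class; for further cases it may hold less often.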